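`Br[C:1]#[N+:2][O-:7].CC(=O)[C:4]1=[CH:3]C(=O)C=CC1=O>>CC(=O)[C@:4]12C(=O)C=CC(=O)[C@H:3]1[C:1](Br)=[N:2][O:7]2`

`Br[C:1]#[N+:2][O-:7].O=C1C=CC(=O)[CH:3]=[C:4]1Cl>>O=C1C=CC(=O)[C@@H:3]2[C:1](Br)=[N:2][O:7][C@:4]12Cl`

The pair shown is made of two reactions of a single class: from left to right as drawn, a 1,3-dipolar cycloaddition of a nitrile oxide to an alkene each time.

Note to self: one change separates these two drawings, the group on C4, which is an acetyl group in the acetyl member and a chlorine atom in the chloro member. The left-hand side of each reaction holds two separate molecules. One is the same in both: the nitrile oxide, a chain of C1, N2 and O7 with bromine on C1, a triple bond C1-N2, a formal plus charge on N2 and a formal minus charge on O7. The other is a six-membered ring with two ketone carbonyl groups and a double bond C3-C4. The right-hand side holds one molecule. Two bonds are new in both reactions: C1-C3 and O7-C4. C3-C4 drops to a single bond. C1-N2 is triple on the left and double on the right, and the formal charges on N2 and O7 are gone. Every pair of atoms bonded on the left is still bonded on the right. The new five-membered ring of C1, N2, O7, C4 and C3 shares the C3-C4 bond with the six-membered ring. The changed group stands directly on C4 on each side, on an atom whose bonds change. On the left that atom is one end of the C3-C4 double bond; on the right it carries O7. C3 is its neighbour.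

A difference of 1.0 kcal/mol or less is too close to call; above that, the lower reaction energy is the more negative or less positive one; for both members the reaction energy is taken between the separate, relaxed molecules of the two sides, right-hand side less left-hand side; only the medium changes; the reaction energies stay electronic and at B3LYP-D3(BJ)/def2-SVP; the four numbers rest on the structures optimised in the gas phase.

Taken in the gas phase, the reaction energy is -42.4 kcal/mol in the acetyl member's case and -40.3 kcal/mol in the chloro member's, so that the acetyl member lies 2.1 kcal/mol lower.

The reaction energies in a conductor-like polarizable continuum model of toluene are -41.9 kcal/mol (the acetyl member) and -40.4 kcal/mol (the chloro member); the two differ by 1.5 kcal/mol, with the acetyl member the lower.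

The chloro member's reaction energy less the acetyl member's equals the energy of an exchange on paper, in which the chloro member's reaction runs forwards and the acetyl member's backwards.

Putting the conductor-like model of toluene in place of the gas phase shifts the acetyl member's reaction energy by +0.5 kcal/mol and the chloro member's by -0.1 kcal/mol; the difference between the two changes by 0.6 kcal/mol, from +2.1 kcal/mol to +1.5 kcal/mol.

From 961 reactions of this class 865 pairs were formed and counted: by size, reaction energies shift by 0.4 kcal/mol in the median and differences change by 0.3 kcal/mol; eight in ten differences change by no more than 0.7 kcal/mol; a lower member can be named in the gas phase in 624 pairs: in the conductor-like model of toluene the same member is lower in 589, the other in none, and the call is too close in 35; this pair was itself counted.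

For a pair of the class that was not counted, the difference in the gas phase serves as the estimate in the conductor-like model of toluene, to within 0.7 kcal/mol eight times out of ten; the lower member stays the lower in 589 of 624 pairs that can be ranked; the 0.3 kcal/mol of a difference compares with 0.4 kcal/mol for a reaction energy on its own: larger, though not double; whether the continuum model is right in itself, these counts do not say.

This pair's own difference changes by 0.6 kcal/mol between the two settings, within the rule's 0.7 kcal/mol; the ranking is the same both times: the acetyl member lies lower in the gas phase and in the conductor-like model of toluene.

How often such an estimate holds was counted on some computed cases of the class; for further cases it may hold less often.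

B3LYP-D3(BJ)/def2-SVP puts the gas-phase reaction energies too high: on the same geometries ωB97M-V/def2-TZVP gives -50.8 kcal/mol for the acetyl member and -48.6 kcal/mol for the chloro member.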